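`[Rh+2:6]<-1<-2<-3<-4(<-[cH]5[cH]4[cH]1[cH]2[cH-]53)([O:7]C(C)=[O:1])<-[n:5]1c(cc(C)cc1-c1[cH:3]n(nc1)C)[NH:4]NC(=O)Nc1cc(nc(c1)Cl)Cl`

Both sides of the step keep N5 of the pyridine on Rh6, and both keep the same pyridine ring with the pyrazole on one carbon beside N5 and the hydrazine chain, with its dichloropyridine end, on the other. We write the step out in full: `[Rh+2:6]<-1<-2<-3<-4(<-[cH]5[cH]4[cH]1[cH]2[cH-]53)([O:7]C(C)=[O:1])<-[n:5]1c(cc(C)cc1-c1[cH:3]n(nc1)C)[NH:4]NC(=O)Nc1cc(nc(c1)Cl)Cl>>[Rh+2:6]<-1<-2<-3<-45(<-[cH]6[cH-]1[cH]2[cH]4[cH]36)(<-[O:7]=C([OH:1])C)<-[n:5]1c([NH:4]NC(Nc2cc(Cl)nc(Cl)c2)=O)cc(cc1-c1cnn([c:3]15)C)C`. The step is a metalation of an aromatic carbon by rhodium, with the proton passed to a bound carboxylate. Arrows in the drawing mark ligand atoms that lend electrons to the metal, and arrows from neighbouring carbons stand for one side-on hold. The origin of both energies and geometries is a neural network potential named OrbMol v2. The ligands of Rh6 at the start include cyclopentadienyl and acetate. Around the metal we count the side-on ring, N5 and O7, and O1 sits at the far end of the acetate, facing H3. At the start C3 is within reach of Rh6, a contact that is not drawn. As drawn, Rh6-C3 and H3-O1 form, and C3-H3 breaks. The system bears one positive charge in all, with no counterion.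

The forecaster saw the drawing, the type of step and a note on the start, and no number. It took the unsubstituted cyclopentadienyl rhodium cation for an electrophilic, uncrowded metal, with N5 anchoring it and holding C3 where metalation closed a five-membered ring while O1 swung toward H3 in a six-membered transition state. It judged the hydrogen on C3, beside the methylated pyrazole nitrogen, relatively acidic and the coming carbon-metal bond strong, and with C3 already touching rhodium it saw little reorganisation ahead, all of which pointed to a modest barrier. It then added some back, reasoning that the side-on contact in the relaxed start and a possible hydrogen bond from H4 to the acetate would stabilise the start and hold O1 back. For the overall energy it weighed the strong new bond to carbon against trading acetate, the better donor in a gas-phase cation, for a neutral acetic acid bound through its carbonyl, and it settled on near thermoneutrality, slightly downhill. It pictured a fairly central saddle point, with Rh6-C3 almost formed and C3-H3 stretched, the proton partway to O1.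

OrbMol v2 imitates ωB97M-V/def2-TZVPD, and a small network taught at that level on similar steps corrected its electronic energies. We take the energies first and put them beside the forecast. The zero is the starting minimum, in gas-phase electronic energy. The computation returns a 7.6 kcal/mol barrier. The barrier rests on a single initial conformer. The guess of 11.0 kcal/mol for the barrier proved 3.4 kcal/mol too high. The barrier counts from the form with a free carboxylate arm, not from the chelate. Zero-point energy is not part of the electronic energies, while a hydrogen moves in this step. The second minimum sits 9.9 kcal/mol below the first. That leaves a return barrier of 17.5 kcal/mol. The forecast of -1.5 kcal/mol for the end minus the start came out 8.4 kcal/mol too high.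

Now we turn to the geometry, starting with the bond to the metal. At the saddle point Rh6-C3 is 2.17 Å; it is 2.46 Å in the first minimum and 2.01 Å in the second minimum. The guess of 2.17 Å for Rh6-C3 in the transition state met the computed value. Next comes the hydrogen in flight. In the first minimum C3-H3 is 1.08 Å, at the saddle point 1.30 Å. The forecast of 1.33 Å for C3-H3 in the transition structure turned out 0.03 Å too long. H3-O1 runs from 1.34 Å at the saddle point to 0.98 Å in the second minimum. The angle C3-H3-O1 measures 175° in the transition structure. In the second minimum the metal sits in a five-membered ring through N5 and C3, and acetic acid stays on through O7. At the saddle point Rh6-O7 is 2.07 Å; it is 2.03 Å in the first minimum and 2.13 Å in the second minimum. The angle N5-Rh6-C3 is 77° at the transition state and 78° in the second minimum. The angle O7-Rh6-C3 is 98° in the transition structure. Last on the board is the hydrazine hydrogen. The contact H4···O7 measures 2.0 Å at the transition state, against 2.1 Å in the first minimum and 2.6 Å in the second minimum. Just this one step of the cycle was calculated.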